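As drawn, `C[CH:2]([C:4](=O)O)[CH2:1][OH:3]` carries three groups on C2: a methyl group, the carboxyl carbon C4, and the methylene carbon C1. C1 bears the hydroxyl oxygen O3, and C4 bears a carbonyl oxygen and a hydroxyl group of its own. The products are propene, `C[CH:2]=[CH2:1]`, and carbonic acid, `O=[C:4](O)[OH:3]`. To get from one side to the other, C4-O3 forms, C2-C4 breaks and C1-O3 breaks, while C2-C1 rises to a double bond. The four reacting atoms C1, C2, C4 and O3 make up a ring of four atoms at the transition state, and the hydrogen on O3 stays where it is.

What would one expect from these structures alone? The forecaster reasoned that a four-centre exchange of bonds should be costly, and that the orbital alignment for making and breaking bonds in so small a ring would be poor. It thought that a carboxyl carbon already holding two oxygens would resist a third. The methyl group on C2 was expected to help the developing alkene only slightly, so the forecaster expected a high barrier. On the sequence, the forecaster argued that C4 should take up the incoming oxygen and become tetrahedral-like, and that only then would C2-C4 loosen. The forecaster concluded that the path would run in two stages through its single transition state. The forecaster also judged that the products would not be strongly stabilised and that the reorganisation at C4 should be largely complete before the alkene could appear, so it expected a late transition state.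

The calculated path can now be followed from the reactant end. Two conventions apply throughout: what follows is electronic energy at B3LYP-D3(BJ)/def2-SVP in the gas phase wherever nothing else is named, with each barrier counted from the minimum at the reactant end of the path, and bond orders are Wiberg bond orders in the IAO basis. The place to look at the outset is the gap between O3 and C4, set against the two bonds that are to be given up: 1% into the stretch of the path in which the bonds change, the electronic energy at B3LYP-D3(BJ)/def2-SVP in the gas phase stands at 17.3 kcal/mol above the minimum at the reactant end of the path; C4-O3 is 2.08 Å long (bond order 0.10), C2-C4 is 1.54 Å long (0.92), C1-O3 is 1.44 Å long (0.95).

The next question is how high the path goes. At its top the calculation gives a barrier in electronic energy above the minimum at the reactant end of the path at B3LYP-D3(BJ)/def2-SVP in the gas phase that comes to 69.3 kcal/mol. A single-point energy on the same geometry yields a barrier in electronic energy above the minimum at the reactant end of the path at ωB97M-V/def2-TZVP//B3LYP-D3(BJ)/def2-SVP in the gas phase that comes to 71.2 kcal/mol. As for the height, the blind forecast of 60.0 kcal/mol for the barrier in electronic energy above the minimum at the reactant end of the path at B3LYP-D3(BJ)/def2-SVP in the gas phase lies 9.3 kcal/mol under the calculated value.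

Where on the path does this top lie? The transition state lies at 60% of the stretch of the path in which the bonds change. Regarding its position, the blind forecast that the transition state would be late does not hold: judged by how far the bond changes have come, the transition state is central.

Do the bonds at C4 change one after the other? C4-O3 is half changed at 47% of the stretch of the path in which the bonds change, and C2-C4 is half changed at 63% of that stretch. The blind forecast that C4-O3 would change before C2-C4 along the path holds: along the path C2-C4 lags behind C4-O3. On the shape of the path as a whole, the forecast that the path would run in two stages does not hold: the path runs in one stage.

What remains is the product end, where the thing to inspect is whether propene and carbonic acid are recognisable as separate fragments in the three bonds: 95% into the stretch of the path in which the bonds change, the electronic energy at B3LYP-D3(BJ)/def2-SVP in the gas phase stands at 40.2 kcal/mol above the minimum at the reactant end of the path; C4-O3 is 1.38 Å long (bond order 0.99), C2-C4 is 2.26 Å long (0.08), C1-O3 is 2.23 Å long (0.03).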